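`[CH2:8]=[S+:4][O-:2].C/[CH:1]=[CH:5]\c1ccncc1`

The ring in which the bonds change holds five reacting atoms at the saddle point, C8, S4 and O2 from one molecule and C1 and C5 from the other, in the step `[CH2:8]=[S+:4][O-:2].C/[CH:1]=[CH:5]\c1ccncc1>>C[C@@H:1]1[O:2][S:4][CH2:8][C@@H:5]1c1ccncc1`. The step drawn here, read from left to right, is a 1,3-dipolar cycloaddition of a sulfine (a thiocarbonyl oxide) to an alkene.

What do the structures require? The molecule `[CH2:8]=[S+:4][O-:2]` has a sulfur, S4, bonded to the methylene carbon C8 and to the oxygen O2, with a formal positive charge on sulfur and a formal negative charge on oxygen. The alkene `C/[CH:1]=[CH:5]\c1ccncc1` carries the methyl group on C1 and the pyridine ring on C5. The product `C[C@@H:1]1[O:2][S:4][CH2:8][C@@H:5]1c1ccncc1` links C8 to C5 and O2 to C1. Two bonds form, C8-C5 and O2-C1. C8-S4 drops to a single bond, and C5-C1 drops to a single bond. The saddle point is endo, with methyl as the reference group.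

Where was that saddle point found? It and the minima on both sides were optimised at B3LYP-D3(BJ)/def2-SVP in gas phase. Every other level used here is a single point on those structures.

How high is the barrier at the level of the optimisation? The level is B3LYP-D3(BJ)/def2-SVP in the gas phase and the energies are given in electronic energy, unless something else is named; a barrier is counted from the separated molecules. The calculation finds a barrier in electronic energy above the separated molecules at B3LYP-D3(BJ)/def2-SVP in the gas phase that comes to 8.2 kcal/mol.

What do the other levels give for this same saddle point? Of the three single points, the one that keeps the basis set of the optimisation yields a barrier in electronic energy above the separated molecules at B3LYP/def2-SVP//B3LYP-D3(BJ)/def2-SVP in the gas phase that comes to 17.4 kcal/mol. Then comes a barrier in electronic energy above the separated molecules at M06-2X/6-31G(d)//B3LYP-D3(BJ)/def2-SVP in the gas phase that comes to 11.6 kcal/mol. The last of the three brings a barrier in electronic energy above the separated molecules at M06-2X/6-311+G(d,p)//B3LYP-D3(BJ)/def2-SVP in the gas phase that comes to 12.8 kcal/mol.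

And the energy of the whole step, from the two molecules on the left to the ring on the right? The level of the optimisation has a -46.4 kcal/mol reaction energy in electronic energy between the separate, relaxed molecules of the two sides at B3LYP-D3(BJ)/def2-SVP in the gas phase. The single point with the same basis set has a -38.2 kcal/mol reaction energy in electronic energy between the separate, relaxed molecules of the two sides at B3LYP/def2-SVP//B3LYP-D3(BJ)/def2-SVP in the gas phase. Next in the row stands a -55.0 kcal/mol reaction energy in electronic energy between the separate, relaxed molecules of the two sides at M06-2X/6-31G(d)//B3LYP-D3(BJ)/def2-SVP in the gas phase. The row closes with a -50.8 kcal/mol reaction energy in electronic energy between the separate, relaxed molecules of the two sides at M06-2X/6-311+G(d,p)//B3LYP-D3(BJ)/def2-SVP in the gas phase.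

How far does each single-point barrier lie from the barrier at the level of the optimisation? Take the levels in the same order. For the one that shares the basis set, set against B3LYP-D3(BJ)/def2-SVP, B3LYP/def2-SVP//B3LYP-D3(BJ)/def2-SVP raises the barrier, counted from the separated molecules, by 9.3 kcal/mol, both in electronic energy in the gas phase. For the next one in the row, set against B3LYP-D3(BJ)/def2-SVP, M06-2X/6-31G(d)//B3LYP-D3(BJ)/def2-SVP raises the barrier, counted from the separated molecules, by 3.5 kcal/mol, both in electronic energy in the gas phase. And for the last of the three, set against B3LYP-D3(BJ)/def2-SVP, M06-2X/6-311+G(d,p)//B3LYP-D3(BJ)/def2-SVP raises the barrier, counted from the separated molecules, by 4.6 kcal/mol, both in electronic energy in the gas phase. Outside that comparison, ωB97M-V/def2-TZVP, which benchmarks usually find more accurate, gives this step a barrier of 19.1 kcal/mol and a reaction energy of -38.2 kcal/mol on the same geometries.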